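Two methyl groups on one reacting carbon, a ketone carbon right next to it, and water as the partner: `CC1N[C:2](C)(C)[C:8]1=O.[OH2:7]>>CC(N[CH:2](C)C)[C:8](=O)[OH:7]`. In this step a carbon-hydrogen bond forms, a carbon-oxygen bond forms, a carbon-carbon bond breaks and a hydrogen-oxygen bond breaks; the steps of its class, steps that start from two molecules, taken from a public data set and computed anew, all share this pattern of bonds between the same elements. Membership goes by the changing bonds and by which of them share an atom, not by what else the molecules bear; the largest member has 10 non-hydrogen atoms.

The ketone `CC1N[C:2](C)(C)[C:8]1=O` is a four-membered ring of one nitrogen and three carbons. Going round once: C2, the ring nitrogen with its one hydrogen, a carbon bearing one methyl group and one hydrogen, then C8, and back to C2. C2 is a quaternary carbon, holding two methyl groups beside its bonds to nitrogen and to C8. C8 holds the ketone oxygen and has two ring carbons as neighbours. The partner `[OH2:7]` supplies O7 and H7.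

Four bonds change. C2-C8 breaks, and that opens the ring between the two reacting carbons. O7-H7 breaks. C8-O7 forms, and C2-H7 forms. At the saddle point, C2, C8, O7 and H7 make up a ring of four atoms. The product `C[CH:2](C)NC(C)[C:8](=O)[OH:7]` is open-chain: C8 now bears a carboxylic acid group with O7 as its hydroxyl oxygen, and C2 bears the former H7 as the middle carbon of an isopropyl group on nitrogen.

Both barriers are electronic energies in the gas phase, counted from the separated molecules, on geometries from B3LYP-D3(BJ)/def2-SVP. 46.9 kcal/mol at B3LYP-D3(BJ)/def2-SVP, 56.5 kcal/mol at ωB97M-V/def2-TZVP: this step's barrier moves by +9.6 kcal/mol between the two. Over 69 steps of the class, computed alike, that change has a median of +8.8 kcal/mol; its middle eight tenths run from +6.8 kcal/mol to +10.3 kcal/mol: this step lies inside that span. For a next step of this class computed alike, add the class's median to its barrier at B3LYP-D3(BJ)/def2-SVP and allow 2.0 kcal/mol either way for the barrier at ωB97M-V/def2-TZVP: of the steps counted, eight of ten or more bear that out. With nothing added this step's barriers at B3LYP-D3(BJ)/def2-SVP and at ωB97M-V/def2-TZVP lie 9.6 kcal/mol apart; the sum with the median, 55.7 kcal/mol, is 0.8 kcal/mol off, within the allowance. This step is one of the 69 steps counted.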